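A: Take the bonds that have to be made and broken in `COc1ccc([C:9](=[O:3])/[CH:1]=[C:5](/C)[O:4][CH:8]=O)cc1>>COc1ccc(/[C:9]([O:3][CH:8]=O)=[CH:1]/[C:5](C)=[O:4])cc1`: O3-C8 forms and O4-C8 breaks, and no other bond is made or lost outright.

B: Which atom is handed over between them?

A: C8, the formyl carbon, which keeps its hydrogen and its doubly bound oxygen. It starts on O4 and ends on O3.

B: What are those two oxygens in the reactant as drawn?

A: O3 is a ketone oxygen, double-bonded to C9. O4 is an enol oxygen, single-bonded to C5 and to C8. Between them stand C9 and C1 and C5, with a double bond joining C1 and C5. C9 also carries the methoxyphenyl ring, and C5 carries a methyl group.

B: So O3, C9, C1, C5 and O4 make a chain of five atoms, and C8 passes from one end of it to the other?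

A: Yes, that is the drawn change.

B: And the bonds along that chain?

A: All four change order. O3-C9 drops to a single bond. C9-C1 rises to a double bond. C1-C5 drops to a single bond. C5-O4 rises to a double bond.

B: What does that leave on the product side?

A: O4 is now a ketone oxygen on C5, and O3 is a single-bonded oxygen between C9 and the formyl group. Each side holds one ketone, one carbon-carbon double bond and one formyl group on oxygen. The ketone stands next to the ring in the reactant and next to the methyl group in the product. No bond in the ring, the methoxy group or the methyl group changes.

B: How high is the saddle point between those two structures?

A: Each number in a solvent rests on single points at the gas-phase geometries, in electronic energy at B3LYP-D3(BJ)/def2-SVP, and is set against the gas phase; the barrier is counted from the minimum at the reactant end of the path; up to 0.5 kcal/mol counts as about the same. The calculation gives a barrier of 9.9 kcal/mol in the gas phase for this transfer of C8 from O4 to O3.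

B: Acetonitrile lowers the barrier by 0.2 kcal/mol in the conductor-like model and lowers it by 0.5 kcal/mol in SMD: both count as about the same as in the gas phase.

A: Toluene lowers the barrier by 0.1 kcal/mol in the conductor-like model and lowers it by 0.5 kcal/mol in SMD: both count as about the same as in the gas phase.

B: Acetonitrile and toluene leave the barrier about where the other does, 0.1 kcal/mol apart, both in the conductor-like model.

A: Charges are IAO charges. The labelled atoms are the ketone oxygen O3, its carbon C9, the chain carbons C1 and C5, the enol oxygen O4 and the formyl carbon C8, and at them O3-C8 forms, O4-C8 breaks, C9-C1 rises to a double bond, C5-O4 rises to a double bond, O3-C9 drops to a single bond and C1-C5 drops to a single bond. At the transition state the labelled atoms bear about as much charge, signs aside, as at the reactant end of the path. Of every 100 steps computed alike whose labelled atoms bear about as much charge, signs aside, at the transition state, acetonitrile in the conductor-like model lowers the barrier in 46, leaves it about the same in 36 and raises it in 18: this step is one of the 36 with about the same barrier; in SMD acetonitrile leaves this step's barrier about the same.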